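`Fc1ccccc1[C:9]#[N+:5][S-:7].c1coc([CH:2]=[CH2:6])n1>>Fc1ccccc1[C:9]1=[N:5][S:7][C@@H:2](c2ncco2)[CH2:6]1`

`COC(=O)C[C:9]#[N+:5][S-:7].c1coc([CH:2]=[CH2:6])n1>>COC(=O)C[C:9]1=[N:5][S:7][C@H:2](c2ncco2)[CH2:6]1`

Taken from left to right as drawn, the one reaction is a 1,3-dipolar cycloaddition of a nitrile sulfide to an alkene and so is the other.

In the 2-fluorophenyl member and the (methoxycarbonyl)methyl member alike, the alkene on the left-hand side is the same molecule: an oxazole ring with a vinyl group on its carbon between oxygen and nitrogen, C2 being the vinyl carbon attached to that ring and C6 the terminal methylene carbon. The other molecule on each left-hand side holds the chain C9, N5, S7, with C9-N5 drawn as a triple bond, a formal positive charge on N5 and a formal negative charge on S7. The right-hand side of each reaction is a single molecule without formal charges, built on a five-membered ring of three carbons, one nitrogen and one sulfur. The ring runs C9, N5, S7, C2, C6 and closes back onto C9. Two bonds form, C9-C6 and S7-C2. C6-C2 drops to a single bond, and C9-N5 is drawn double on the right-hand side. The one group that is changed stands on C9, an atom whose bonds change, on both sides of the reaction. In the 2-fluorophenyl member it is a benzene ring joined to C9 through a ring carbon, with fluorine on the neighbouring ring carbon. In the (methoxycarbonyl)methyl member it is a methylene carbon joined to C9 and bearing a methyl ester group. On the left-hand side this group ends the chain at C9; on the right-hand side it is a substituent of the ring at C9.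

The four numbers rest on the structures optimised at B3LYP-D3(BJ)/def2-SVP, on which the harmonic frequencies are computed at the same level; the four reaction energies are computed at B3LYP-D3(BJ)/def2-SVP for the gas phase; reaction energies are ranked with their signs, the more negative being the lower, and not ranked at 1.0 kcal/mol or less apart; for both members the reaction energy is taken between the separate, relaxed molecules of the two sides, right-hand side less left-hand side; free energy is meant at 298.15 K, with each molecule as an ideal gas at 1 atm; both reactions join two molecules into one; the entropy lost with the free motion of two molecules enters only the free energy, with a plus sign. The reaction energies in electronic energy are -42.2 kcal/mol (the 2-fluorophenyl member) and -45.9 kcal/mol (the (methoxycarbonyl)methyl member): the (methoxycarbonyl)methyl member is lower in reaction energy by 3.7 kcal/mol. In free energy, -25.3 kcal/mol is computed as the reaction energy of the 2-fluorophenyl member, -27.1 kcal/mol as that of the (methoxycarbonyl)methyl member: the (methoxycarbonyl)methyl member is lower in reaction energy by 1.8 kcal/mol. The difference, the (methoxycarbonyl)methyl member's reaction energy less the 2-fluorophenyl member's, is itself a reaction energy: that of a formal exchange, the (methoxycarbonyl)methyl member's reaction run forwards and the 2-fluorophenyl member's run backwards. On going from electronic energy to free energy the reaction energy of the 2-fluorophenyl member shifts by +16.9 kcal/mol, the one of the (methoxycarbonyl)methyl member by +18.8 kcal/mol; with its sign, the difference is -3.7 kcal/mol before and -1.8 kcal/mol after the change, 1.9 kcal/mol apart. For this class the count runs over 1,131 pairs, which draw on 621 reactions: 0.7 kcal/mol is the median size of a difference's change, 17.4 kcal/mol that of a reaction energy's shift; in eight pairs out of ten the change is 1.4 kcal/mol or less; 879 pairs can be ranked in electronic energy, and in free energy the ranking is unchanged in 802, reversed in none and lost, as too close, in 77; this pair was itself counted. If the pair is a new one of this class, the difference in electronic energy is kept as the estimate in free energy, with 1.4 kcal/mol either way covering eight cases out of ten; the lower member stays the lower in 802 of 879 pairs that can be ranked; one reaction energy alone shifts by 17.4 kcal/mol in the median, at least double the 0.7 kcal/mol of a difference; agreement between the two settings is counted; the accuracy of the harmonic treatment is a separate matter. Carried over unchanged, this pair's difference would be off by 1.9 kcal/mol, outside the 1.4 kcal/mol allowed; in electronic energy as in free energy, the lower reaction energy belongs to the (methoxycarbonyl)methyl member.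

How often such an estimate holds was counted on some computed cases of the class; for further cases it may hold less often.

On the same geometries the more reliable ωB97M-V/def2-TZVP gives electronic reaction energies of -51.1 kcal/mol for the 2-fluorophenyl member and -53.6 kcal/mol for the (methoxycarbonyl)methyl member. In free energy, by the same corrections as above, they become -34.2 kcal/mol for the 2-fluorophenyl member and -34.8 kcal/mol for the (methoxycarbonyl)methyl member, so there the two reaction energies are too close to rank.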